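A: Start with the drawn reactant, `O=[N+]([O-])/[C:6](=[CH:7]/[CH:4]=[CH2:9])[CH:5]=[CH2:2]`. It is an open chain of six carbons with three double bonds, and the nitro group sits on C6, one of the two atoms of the middle double bond. C6 also carries the vinyl arm made of C5 and C2. Its neighbour C7 carries the other vinyl arm, made of C4 and C9.

B: So both chain ends, C2 and C9, are plain methylene ends, and the nitro group stands on neither of them. What is the product?

A: The product is `O=[N+]([O-])[C:6]1=[CH:5][CH2:2][CH2:9][CH:4]=[CH:7]1`, a six-membered ring with two double bonds. The nitro group is still on C6.

B: Then let me go through the bonds. C9-C2 forms, and that closes the ring. What happens to the rest of the chain?

A: The double bonds move by one place. C9-C4 drops to a single bond, and so does C5-C2. C7-C6 drops to a single bond as well. C4-C7 rises to a double bond, and C6-C5 rises to a double bond. Nothing breaks outright.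

B: One new bond and five changes of order, then. My questions are these. How high is the climb? Where on the path does the transition state lie? Is there one stage or are there several? And how far apart are C2 and C9 at the points we look at?

A: Two conventions come ahead of any number. On the energies, barriers are counted from the minimum at the reactant end of the path; unless something else is named they are given in electronic energy, in the gas phase, at B3LYP-D3(BJ)/def2-SVP. On the bonding, bond orders are Wiberg bond orders in the IAO basis and charges are IAO charges.

B: Fine. Begin at the reactant end of the stretch and look at the two methylene ends.

A: In the calculation, at 2% of the stretch of the path in which the bonds change the electronic energy at B3LYP-D3(BJ)/def2-SVP in the gas phase is 6.4 kcal/mol above the minimum at the reactant end of the path, with C9-C2 at 2.83 Å (bond order 0.06).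

B: Next, the top. Where does it stand?

A: As computed, the transition state lies at 49% of the stretch of the path in which the bonds change. By another measure, judged by how far the bond changes have come, the transition state is central.

B: And the new bond itself, where does it pass its midpoint?

A: According to the bond orders, C9-C2 reaches half of its change at 55% of the stretch of the path in which the bonds change.

B: Is there any resting place on the way, or a second stage?

A: On that, the path has a single stage.

B: Now the height of the climb.

A: The saddle point corresponds to a barrier of 18.4 kcal/mol in electronic energy above the minimum at the reactant end of the path at B3LYP-D3(BJ)/def2-SVP in the gas phase. A single-point energy on the same geometry yields a barrier of 22.0 kcal/mol in electronic energy above the minimum at the reactant end of the path at ωB97M-V/def2-TZVP//B3LYP-D3(BJ)/def2-SVP in the gas phase.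

B: Then go past the top, toward the ring. What do the energy and the distance from C2 to C9 look like on the product side?

A: There, at 73% of the stretch of the path in which the bonds change the electronic energy at B3LYP-D3(BJ)/def2-SVP in the gas phase is 8.9 kcal/mol above the minimum at the reactant end of the path, with C9-C2 at 2.00 Å (bond order 0.79).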